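Seeing the reaction `C[C:5](N)=[CH2:4].C=[C:1](C)[C:7](C)=O>>C=[C:1](C)[CH2:4][C@@:5](C)(N)[C:7](C)=O`, the forecaster thought of a costly four-centre event. Partner A is `C=[C:1](C)[C:7](C)=O`, which bears C1 and C7, and partner B is `[CH2:4]=[C:5](C)N`, which bears C4 and C5. In the drawing, C5 carries the amino group and a methyl group, and C4 is its methylene end. C1 carries a methyl group and a methylene end of its own, and C7 carries a methyl group and the carbonyl oxygen. As drawn, C7-C5 and C1-C4 form, C7-C1 breaks and C5-C4 drops to a single bond. The carbonyl carbon C7 thereby moves from C1 to C5. The reacting atoms C1, C4, C5 and C7 form a ring of four atoms at the transition state.

The forecaster reasoned that this change would be costly because the strong sigma bond C7-C1 would have to be stretched while the pi systems reorganised. The amino group on C5 should make C4 strongly nucleophilic. The same group should stabilise positive character at C5 as C7 swings toward it. The carbonyl group on C7 should make that carbon a good migrating group. These aids should help only somewhat. The forecaster expected the barrier to stand above that of ordinary additions of this kind, with the cleavage of C7-C1 as the main cost. For the geometry, the forecaster pictured C1-C4 as already substantially formed and C7-C1 as only moderately stretched. The forecaster concluded that the transition state would be central, given advanced bond formation and a partly stretched breaking bond.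

The calculation locates a saddle point with a single imaginary frequency of 910i cm-1, and the path runs in one stage. The new bond to C4 has a C1-C4 distance of 1.51 Å at the product end of the path, and the saddle point has a C1-C4 distance of 1.98 Å at the transition state. The forecast of 2.05 Å for C1-C4 was 0.07 Å too long, which counts as a hit. The bond being broken starts from a C7-C1 distance of 1.50 Å at the reactant end of the path and reaches a C7-C1 distance of 1.69 Å at the transition state. The forecast of 1.85 Å for C7-C1 was 0.16 Å too long. For the bond closing on C5, the optimised path has a C7-C5 distance of 1.55 Å at the product end of the path and a C7-C5 distance of 1.78 Å at the transition state. C7-C5 at the transition state, 1.78 Å, is shorter than C1-C4, 1.98 Å.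

Bond orders come next, and the bond orders are of Wiberg's kind, in the IAO basis and the charges are IAO charges, at B3LYP-D3(BJ)/def2-SVP. The saddle point carries C7-C5 with a bond order of 0.62 at the transition state, C1-C4 with a bond order of 0.42 and C7-C1 with a bond order of 0.71. The bond drawn double in partner B stands as C5-C4 with a bond order of 1.12. Measured against the two ends of the path, C7-C5 stands at 67% of its change in bond order. Likewise, C1-C4 stands at 42% of its change in bond order, and C7-C1 stands at 30% of its change in bond order. The three forming and breaking bonds have made 46% of their change in bond order on average, with a synchronicity of 0.78 at the transition state. Now the look of the transition state: the blind forecast that the transition state would be central holds: the transition state is central. C7-C5 is further along than C1-C4 at the transition state, and along the path C7-C1 lags behind C7-C5.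

Charge moves between the molecules as well: partner B has given up 0.16 e of charge at the transition state, and partner A has taken up 0.16 e of charge at the transition state. The methylene end of partner B shows -0.41 e on C4 at the reactant end of the path and -0.13 e on C4 at the transition state. Among the frontier orbitals stand the HOMO of partner B at -5.5 eV at B3LYP-D3(BJ)/def2-SVP and the LUMO of partner A at -1.6 eV at B3LYP-D3(BJ)/def2-SVP. The gap from the HOMO of partner B to the LUMO of partner A at B3LYP-D3(BJ)/def2-SVP, 3.9 eV, is smaller than the gap from the HOMO of partner A to the LUMO of partner B at B3LYP-D3(BJ)/def2-SVP, 7.9 eV.

Now the energy. The level is ωB97M-V/def2-TZVP//B3LYP-D3(BJ)/def2-SVP in the gas phase and the energies are given in electronic energy, unless something else is named; a barrier is counted from the separated molecules. The cost splits by partner: the 37.3 kcal/mol of electronic energy to distort partner A, the 29.5 kcal/mol of electronic energy to distort partner B and the electronic interaction energy of 1.9 kcal/mol between them add up to the barrier of 68.7 kcal/mol in electronic energy above the separated molecules at B3LYP-D3(BJ)/def2-SVP in the gas phase. The height of the saddle point comes out as a barrier of 73.5 kcal/mol in electronic energy above the separated molecules at ωB97M-V/def2-TZVP//B3LYP-D3(BJ)/def2-SVP in the gas phase. The blind forecast of 39.0 kcal/mol for the barrier in electronic energy above the separated molecules at ωB97M-V/def2-TZVP//B3LYP-D3(BJ)/def2-SVP in the gas phase was 34.5 kcal/mol too low.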